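`N#C[C:6]1(C#N)[CH2:2][N:5]1c1ccoc1`

C6-C2 and N5-C2 are the two bonds to watch in `N#C[C:6]1(C#N)[CH2:2][N:5]1c1ccoc1>>N#C[C-:6](C#N)[N+:5](c1ccoc1)=[CH2:2]`. As drawn, from left to right, this step is a ring opening of an aziridine to an azomethine ylide. As drawn, C6-C2 breaks and N5-C2 rises to a double bond. The reactant holds a three-membered ring, and that ring is open in the product. Two cyano groups sit on C6, a furan ring sits on N5, and C2 is a methylene end. The product is drawn with a formal minus charge on C6 and a formal plus charge on N5. What has to be known, then? How far must C6-C2 stretch before the saddle point is reached, how much double-bond character has N5-C2 picked up by then, does charge gather on C6 on the way, and what does all of it cost in energy?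

Start with the breaking bond. The optimised structures have C6-C2 at 1.52 Å at the reactant end of the path and C6-C2 at 2.01 Å at the transition state. A length alone leaves open how much of the bond is gone. By bond order is meant the Wiberg bond order in the IAO basis, by charge the IAO charge, at B3LYP-D3(BJ)/def2-SVP. On that measure, C6-C2 has made 58% of its change in bond order at the transition state, with a C6-C2 bond order of 0.51. The other bond, N5-C2, shows an N5-C2 bond order of 1.23.

Does the minus charge drawn on C6 already show on the way? C6 carries a charge of 0.05 e on C6 at the reactant end of the path and a charge of -0.04 e on C6 at the transition state. And what of the methylene end? C2 has a charge of -0.12 e on C2 at the reactant end of the path and a charge of -0.10 e on C2 at the transition state.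

Where does this point lie between reactant and product? This is a central transition state. Does the path break into separate stages? Along the path the bonds change in one stage.

How high is the saddle point, and does the answer depend on the method chosen? What follows is electronic energy at B3LYP-D3(BJ)/def2-TZVP on geometries from B3LYP-D3(BJ)/def2-SVP in the gas phase wherever nothing else is named, with each barrier counted from the reactant at its lowest located minimum. The barrier in electronic energy above the reactant at its lowest located minimum in the gas phase, always with the saddle point and the minima on both sides as optimised at B3LYP-D3(BJ)/def2-SVP, comes to 25.6 kcal/mol at B3LYP-D3(BJ)/def2-SVP, 34.5 kcal/mol at M06-2X/6-31G(d), 33.6 kcal/mol at ωB97M-V/def2-TZVP, 31.2 kcal/mol at ωB97X-D/def2-SVP and 26.2 kcal/mol at B3LYP-D3(BJ)/def2-TZVP. Does a surrounding medium move the barrier? Going from the gas phase to the SMD (solvation model based on density) continuum model of acetonitrile at B3LYP-D3(BJ)/def2-SVP, in electronic energy, lowers the barrier, counted from the reactant at its lowest located minimum, by 1.9 kcal/mol. Where, finally, does the step end? The calculation arrives at a reaction energy of -2.1 kcal/mol in electronic energy between the separate, relaxed molecules of the two sides at B3LYP-D3(BJ)/def2-TZVP//B3LYP-D3(BJ)/def2-SVP in the gas phase. With the geometries unchanged, a better level, ωB97M-V/def2-TZVP, gives this step a reaction energy of +6.8 kcal/mol. In electronic energy the step is therefore uphill, not downhill.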